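Start with the groups around the reacting atoms in `CC(=O)[N-:3][N+:5](C)=[CH2:6].CC(=O)N[CH:4]=[CH2:7]>>CC(=O)N[C@H:4]1[CH2:6][N:5](C)[N:3](C(C)=O)[CH2:7]1`. The step drawn here, read from left to right, is a 1,3-dipolar cycloaddition of an azomethine imine to an alkene. The azomethine imine `[CH2:6]=[N+:5](C)[N-:3]C(C)=O` has an acetyl group on N3, and N3 carries the formal negative charge. Next to it stands N5, which bears a methyl group and the formal positive charge and is double-bonded to the methylene carbon C6. N3, N5 and C6 are the three-atom unit of the dipole, with N3 and C6 as its two ends. The alkene `[CH2:7]=[CH:4]NC(C)=O` is a vinyl group on the nitrogen of an acetamide. C4 carries the acetamido group and one hydrogen, and C7 at the other end is a methylene carbon. The product `CC(=O)N[C@H:4]1[CH2:6][N:5](C)[N:3](C(C)=O)[CH2:7]1` is a single neutral molecule built on a five-membered ring of three carbons and two adjacent nitrogens. Two bonds form. C6-C4 joins the methylene end of the dipole to the alkene carbon that bears the acetamido group, and N3-C7 joins the acetylated nitrogen to the methylene end of the alkene. In the same step C6-N5 drops to a single bond, and C4-C7 drops to a single bond. The formal charges on N3 and N5 are gone on the product side. C4 is drawn there as a stereocentre. In this class two molecules become one; the level is B3LYP-D3(BJ)/def2-SVP in the gas phase, for geometries and harmonic frequencies too; both reaction energies are differences between the separate, relaxed molecules of the two sides, product side less reactant side. For this step the calculation gives a reaction energy of -42.9 kcal/mol in electronic energy and of -38.5 kcal/mol with zero-point energy: its correction is +4.4 kcal/mol. Zero-point energy is what vibrations hold even at absolute zero; where two molecules join, part of their translation and rotation turns into new vibrations, which add to the product side's zero-point energy. Over 22,029 computed steps of every class in which two molecules become one (up to 28 non-hydrogen atoms), the median correction is +4.5 kcal/mol, four in five from +3.4 kcal/mol to +5.6 kcal/mol; for a step whose class is not counted, that gives: electronic reaction energy plus 4.5 kcal/mol, margin 1.1 kcal/mol. That count is mostly of cycloadditions, though, and a whole class of any kind can lie outside its margin. Narrowed to this class (238 counted steps) the median correction is +4.7 kcal/mol and four in five fall between +4.3 kcal/mol and +5.1 kcal/mol; this step lies inside that range. The finer rule puts the reaction energy with zero-point energy of a further step of the class at its electronic reaction energy plus 4.7 kcal/mol, margin 0.4 kcal/mol (how far that range reaches from its median); the two margins come from how far the corrections scatter; the error of the level itself is in neither. This step by the coarser rule: -38.4 kcal/mol, against -38.5 kcal/mol from the calculation, a gap of 0.1 kcal/mol, inside that rule's margin of 1.1 kcal/mol. The class's rule, worked likewise: -42.9 kcal/mol plus 4.7 kcal/mol gives -38.2 kcal/mol, 0.3 kcal/mol from the computed -38.5 kcal/mol, inside the class's margin of 0.4 kcal/mol; here the coarser rule comes nearer.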